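On seeing `c12c(c(cc(Cl)c2)Cl)c(c([nH]1)C(=O)O)/[CH:3]=[CH:2]/[CH:7]c1ccccc1.C(#N)[CH:4]=[CH2:6]>>[C@H:7]([CH2:6][CH:4]C#N)(/[CH:2]=[CH:3]/c1c([nH]c2c1c(Cl)cc(c2)Cl)C(O)=O)c1ccccc1`, the forecaster thought of a strongly delocalized radical that would give up this delocalization on bonding through C7. The step is an attack of a carbon radical on an alkene bearing an acceptor group. As drawn, C7 carries the phenyl ring and the unpaired electron and is joined to C2, while C3 is attached to the indole ring. The indole ring bears the carboxylic acid group and two chlorine atoms. In the acrylonitrile, C6 is the methylene end and C4 bears the cyano group. One bond forms, C7-C6. In the product, C6-C4 turns into a single bond, and the unpaired electron is drawn on C4. C3-C2 is drawn as a double bond on both sides.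

The forecaster pictured the unpaired electron spread over C7, C3, the phenyl ring and the indole ring. It reasoned that the new carbon-carbon bond and the cyano-stabilized radical at C4 would repay the lost delocalization only in part. The forecaster concluded that the step would have little driving force. Donation from the radical into the electron-poor alkene should help somewhat, and the two chlorine atoms and the carboxylic acid group should slightly temper it. A stabilized radical with weak driving force was expected to face a barrier higher than that of a simple alkyl radical and also higher than that of a plain benzyl radical. The forecaster assumed a small entropy penalty for partners in contact, and it expected stiffening of their contact modes at the saddle point to add to the barrier. The weak driving force should also place the transition state somewhat later than for reactive radicals, and the forecaster expected a forming C7-C6 bond that would be fairly short.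

Both geometries and energies rest on a neural network potential named OrbMol v2. For the energies, gas-phase free energy (1 atm, 298 K, Grimme's treatment of low modes) is meant, counted from the complex of both partners. The calculation yields a 23.0 kcal/mol barrier for this step. As for the height, the blind guess of 16.0 kcal/mol for the barrier turned out 7.0 kcal/mol too low. The balance of the step comes to a reaction energy of 4.1 kcal/mol, from start to end of the path. One arrangement and conformer of the partners was followed, and a lower one is not ruled out.

Among the bonds that adjust are C6-C4, C2-C7 and C3-C2. The optimised geometries show C6-C4 measuring 1.33 Å at the start of the path, C2-C7 at 1.37 Å at the start of the path and C3-C2 at 1.39 Å at the reactant end of the path. Then come C6-C4 at 1.38 Å at the saddle, C2-C7 at 1.44 Å at the saddle point and C3-C2 at 1.34 Å at the saddle. The remaining set is C6-C4 at 1.49 Å at the product end, C2-C7 at 1.50 Å at the end of the path and C3-C2 at 1.33 Å at the product end. In that same structure the new bond appears as C7-C6 at 1.55 Å at the end of the path. The forming bond shows a C7-C6 distance of 2.11 Å at the transition state. The forecast of 2.21 Å for C7-C6 ended up 0.10 Å too long. The potential approximates ωB97M-V/def2-TZVPD. The drawing leaves out a hydrogen bond from a hydroxyl hydrogen of the substrate to a nitrile nitrogen of the acrylonitrile, present at the start.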